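`C/[N:9]=[CH:4]/[O:7][C:8](=O)c1ccncc1>>C[N:9]([CH:4]=[O:7])[C:8](=O)c1ccncc1`

`C/[N:9]=[CH:4]/[O:7][C:8](=O)c1ccccc1>>C[N:9]([CH:4]=[O:7])[C:8](=O)c1ccccc1`

The two reactions drawn here belong to one class: read from left to right, each is a Mumm rearrangement.

Both reactions share one reacting core. N9 carries a methyl group and is double-bonded to C4. C4 has one hydrogen and a single bond to O7, and O7 is joined to C8, a carbonyl carbon whose own carbonyl oxygen stays in place as drawn. In the 4-pyridyl member and the phenyl member alike, N9-C8 forms and O7-C8 breaks. C4-O7 rises to a double bond and C4-N9 drops to a single bond.

The one change between the two members sits directly on C8, the atom that gains a bond to N9 and loses its bond to O7. The 4-pyridyl member carries a pyridine ring there, with the ring nitrogen opposite the ring carbon bonded to C8. The phenyl member carries a benzene ring there. The ring nitrogen is no reacting atom, and no bond of either ring changes.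

Each product has N9 bonded to three carbons: the methyl carbon, C4 and C8. C4 is now a formyl carbon with O7 as its oxygen, and C8 is still a carbonyl carbon holding its ring.

All barriers here are electronic energies from one level, B3LYP-D3(BJ)/def2-SVP; two barriers that lie 1.0 kcal/mol or less apart count as too close to call; the energies in both media rest on the geometries optimised in the gas phase; the two barriers have one kind of zero: the reactant at its lowest located minimum.

In the gas phase the calculation gives 22.0 kcal/mol for the 4-pyridyl member and 22.7 kcal/mol for the phenyl member, a gap of 0.7 kcal/mol: too close to call.

In a conductor-like polarizable continuum model of acetonitrile the barrier is 21.0 kcal/mol for the 4-pyridyl member and 22.1 kcal/mol for the phenyl member; the 4-pyridyl member's is the lower by 1.1 kcal/mol.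

The barriers move by -1.0 kcal/mol for the 4-pyridyl member and by -0.6 kcal/mol for the phenyl member between the gas phase and the conductor-like model of acetonitrile; the gap, the phenyl member's barrier less the 4-pyridyl member's, goes from +0.7 kcal/mol to +1.1 kcal/mol: a move of 0.4 kcal/mol.

Over 136 counted pairs, made of 109 reactions of this class, barriers move by 0.7 kcal/mol in the median, gaps by 0.5 kcal/mol, each taken without its sign; in eight of ten pairs the gap moves by 1.0 kcal/mol at most; where the gap is called in the gas phase, in 70 pairs, the order holds in the conductor-like model of acetonitrile in 51, turns in none and is too close to call in 19; this pair is one of those counted.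

With a further pair of the class in view, take the gap in the gas phase as the estimate of the gap in the conductor-like model of acetonitrile, usually to within 1.0 kcal/mol; the barriers themselves move somewhat further: 0.7 kcal/mol in the median against 0.5 kcal/mol, less than twice as far; these numbers are on the change of medium alone, not on how true the continuum model is.

With 0.4 kcal/mol, the move of this pair's gap lies within the 1.0 kcal/mol that eight of ten keep; in the gas phase the two are too close to call; in the conductor-like model of acetonitrile the 4-pyridyl member has the lower barrier.

How often such an estimate holds was counted on some computed cases of the class; for further cases it may hold less often.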